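First thought on seeing `C/[CH:1]=[CH:8]/[CH:3]=[CH2:7].CN(C)C(=O)C[CH:4]=[O:9]>>CN(C)C(=O)C[C@H:4]1[C@H:1](C)[CH:8]=[CH:3][CH2:7][O:9]1`: the forecaster judged the aldehyde carbonyl a weak partner. It reasoned that the dimethylamide group would stand out of conjugation with the carbonyl and would give it little activation.

As drawn, from left to right, this step is a hetero-Diels-Alder reaction of a diene with a heterodienophile. Partner A is `[CH2:7]=[CH:3]/[CH:8]=[CH:1]/C`, which bears C1, C3, C7 and C8, and partner B is `CN(C)C(=O)C[CH:4]=[O:9]`, which bears C4 and O9.

Reading the drawing: partner A is a chain of four carbons, C1, C8, C3 and C7, with a double bond C1-C8, a double bond C3-C7 and a methyl group on C1. Partner B has the aldehyde carbon C4 double-bonded to O9, and a methylene links C4 to the dimethylamide group. C1-C4 forms and C7-O9 forms, and this closes a six-membered ring of O9, C4, C1, C8, C3 and C7. C4-O9 drops to a single bond, C1-C8 and C3-C7 each drop to a single bond, and C8-C3 rises to a double bond. In the product the methyl group is still on C1 and the amide side chain is on C4. These notes cover the exo path.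

Back to the forecast. The forecaster expected the methyl group on C1 to help partner A only slightly. The forecaster expected a costly climb for two neutral partners with no catalyst. For the geometry, it expected the two new bonds to differ at the saddle point. The forecaster reasoned that C1-C4 would develop first, where the nucleophilic end of the diene would meet the electrophilic carbon C4, but it was probably mistaken in taking C1 for that end, since a methyl group on C1 usually makes the far end, C7, the more nucleophilic one. It pictured that bond as the short one of the pair. The forecaster argued that oxygen would be a poorer acceptor of the developing electron pair at this stage, so C7-O9 should lag and sit considerably longer. The forecaster concluded that one bond ahead and one lagging would put the transition state as a whole near the middle of the path.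

Now the calculation.

What follows is electronic energy at B3LYP-D3(BJ)/def2-SVP in the gas phase, with each barrier counted from the separated molecules, wherever nothing else is named.

The climb comes first. The calculation gives a barrier of 18.1 kcal/mol at B3LYP-D3(BJ)/def2-SVP in the gas phase, in electronic energy, above the separated molecules. The blind forecast of 24.0 kcal/mol for the barrier in electronic energy above the separated molecules at B3LYP-D3(BJ)/def2-SVP in the gas phase came out 5.9 kcal/mol too high.

Next, how that climb is made up. The 27.8 kcal/mol of electronic energy to distort partner A, the 17.2 kcal/mol of electronic energy to distort partner B and the electronic interaction energy of -26.9 kcal/mol between them add up to the barrier of 18.1 kcal/mol in electronic energy above the separated molecules at B3LYP-D3(BJ)/def2-SVP in the gas phase. Of the two distortion costs, the electronic distortion energy of partner B at B3LYP-D3(BJ)/def2-SVP in the gas phase, 17.2 kcal/mol, is smaller than that of partner A, 27.8 kcal/mol. For the whole step the calculation has a reaction energy of -26.6 kcal/mol at B3LYP-D3(BJ)/def2-SVP in the gas phase, in electronic energy, between the separate, relaxed molecules of the two sides.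

Orbitals next. The separate partners show the HOMO of partner A at -6.2 eV and the LUMO of partner B at -1.1 eV, and the other pairing uses the HOMO of partner B at -6.6 eV and the LUMO of partner A at -0.8 eV. Across the two pairings, the gap from the HOMO of partner A to the LUMO of partner B, 5.1 eV, is smaller than the gap from the HOMO of partner B to the LUMO of partner A, 5.8 eV.

Before any charge or bond order goes into these notes: bond orders are Wiberg bond orders in the IAO basis and charges are IAO charges. Charge flow at the saddle point: partner A has given up 0.23 e of charge at the transition state, and partner B has taken up 0.23 e of charge at the transition state.

Then the geometry of the two new bonds. The optimised structure has C1-C4 measuring 2.08 Å at the transition state. The forecast of 2.05 Å for C1-C4 came out 0.03 Å too short, which counts as a hit. The second new bond comes in with C7-O9 measuring 2.01 Å. The forecast of 2.35 Å for C7-O9 came out 0.34 Å too long. The guess that C1-C4 would be the shorter of the two new bonds did not hold. For scale, the calculation has C1-C4 measuring 1.54 Å at the product end of the path and C7-O9 measuring 1.41 Å.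

Last question: how far has each change come at the saddle point? The two new bonds stand with C1-C4 with a bond order of 0.46 at the transition state and C7-O9 with a bond order of 0.38. Along the chain of partner A the calculation has C8-C3 with a bond order of 1.44, C1-C8 with a bond order of 1.39 and C3-C7 with a bond order of 1.45. The carbonyl of partner B comes in with C4-O9 with a bond order of 1.41. As progress, C1-C4 has made 47% of its change in bond order, and C7-O9 has made 39% of its change in bond order. On average the two forming bonds stand at 43% of their change in bond order. On the look of the saddle point as a whole, the blind forecast that the transition state would be central holds: this is a central transition state.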